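What do the drawn structures themselves say? In `C/[CH:7]=[CH:5]\[C:6](C)=[CH:4]/N` four carbons stand in a row, C7, C5, C6 and C4. C7 carries a methyl group, C6 carries a methyl group, and C4 carries the amino group. C5 has only its hydrogen. In `C[CH:7]1[CH:5]=[C:6](C)[CH:4]1N` the same groups sit on the same atoms, but C4 is now joined to C7, so the chain has become a four-membered carbon ring.

Which bonds have to change for that? C4-C7 forms. C6-C4 drops to a single bond, C5-C7 drops to a single bond, and C6-C5 rises to a double bond. At the saddle point the reacting atoms form a ring of four atoms.

Nothing drawn tells how high the saddle point lies above the open chain, and a height means nothing until its convention is fixed. Here the level is B3LYP-D3(BJ)/def2-SVP in the gas phase and the energies are given in electronic energy, unless something else is named; a barrier is counted from the minimum at the reactant end of the path. The saddle point and the minima on both sides were optimised at that level; every other level is a single point on those geometries.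

How high is the climb at the geometry's own level? The search for the saddle point ends with a barrier of 54.5 kcal/mol in electronic energy above the minimum at the reactant end of the path at B3LYP-D3(BJ)/def2-SVP in the gas phase. Where does the ring lie against the chain? The two end minima are separated by a reaction energy in electronic energy between the minima at the two ends of the path at B3LYP-D3(BJ)/def2-SVP in the gas phase that comes to 12.4 kcal/mol.

What is left when the same name is taken without its dispersion term? The single points yield a barrier of 54.6 kcal/mol in electronic energy above the minimum at the reactant end of the path at B3LYP/def2-SVP//B3LYP-D3(BJ)/def2-SVP in the gas phase. Against the starting level, going from B3LYP-D3(BJ)/def2-SVP to B3LYP/def2-SVP//B3LYP-D3(BJ)/def2-SVP, in electronic energy in the gas phase, moves the barrier, counted from the minimum at the reactant end of the path, by 0.1 kcal/mol, which counts as about the same. For the two ends this level has a reaction energy in electronic energy between the minima at the two ends of the path at B3LYP/def2-SVP//B3LYP-D3(BJ)/def2-SVP in the gas phase that comes to 11.5 kcal/mol.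

What does the next level say of the same saddle point? It returns a barrier of 59.2 kcal/mol in electronic energy above the minimum at the reactant end of the path at M06-2X/def2-TZVP//B3LYP-D3(BJ)/def2-SVP in the gas phase. By the same yardstick, going from B3LYP-D3(BJ)/def2-SVP to M06-2X/def2-TZVP//B3LYP-D3(BJ)/def2-SVP, in electronic energy in the gas phase, raises the barrier, counted from the minimum at the reactant end of the path, by 4.7 kcal/mol. The ring closure itself carries a reaction energy in electronic energy between the minima at the two ends of the path at M06-2X/def2-TZVP//B3LYP-D3(BJ)/def2-SVP in the gas phase that comes to 11.3 kcal/mol.

One level remains to be asked. For the climb it has a barrier of 57.4 kcal/mol in electronic energy above the minimum at the reactant end of the path at ωB97M-V/def2-TZVP//B3LYP-D3(BJ)/def2-SVP in the gas phase. Between chain and ring it finds a reaction energy in electronic energy between the minima at the two ends of the path at ωB97M-V/def2-TZVP//B3LYP-D3(BJ)/def2-SVP in the gas phase that comes to 8.9 kcal/mol. As for the distance from the geometry's own level, going from B3LYP-D3(BJ)/def2-SVP to ωB97M-V/def2-TZVP//B3LYP-D3(BJ)/def2-SVP, in electronic energy in the gas phase, raises the barrier, counted from the minimum at the reactant end of the path, by 3.0 kcal/mol.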